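A: The forecaster saw the structures, the bonds that change and the question put to it, and it saw no number of the calculation. The step as drawn: `c1ccccc1[C@H]1Cc2c(OC1)[c:3]([O-:1])c(cc2)C.[Br:6][CH2:9]C=C>>C=C[CH2:9][O:1][c:3]1c2c(C[C@H](c3ccccc3)CO2)ccc1C.[Br-:6]`.

B: What kind of step is that?

A: In kind, the step is an SN2 attack on an alkyl halide by an aryloxide.

B: Read the structures for me.

A: O1 stands on the ring carbon C3 and bears the formal negative charge. C3 lies between the ring carbon with the methyl group and the ring carbon with the ether oxygen. That oxygen belongs to a six-membered ring fused to the benzene ring, and a phenyl group stands on the stereocentre of that ring. In the allyl bromide, C9 is a methylene carbon between the vinyl group and Br6. O1-C9 forms and C9-Br6 breaks. In the product, O1 carries the allyl group and bromide stands apart as an anion.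

B: What did the forecaster make of the barrier?

A: The forecaster reasoned that electrostatic attraction would bind the two partners. It expected a real barrier beyond that attraction. The forecaster judged that charge spread into the ring would make the aryloxide a moderate nucleophile. The vinyl group should lower the barrier through overlap of its pi system with the bonds changing at C9.

B: And the two bond lengths at the saddle point?

A: The forecaster reasoned that the step would release energy, since bromide would be a much weaker base than the aryloxide. That release should favour a transition state with C9-Br6 moderately stretched and O1-C9 remaining long.

B: Now the calculation. What is the barrier?

A: Barriers count from the complex of both partners, in gas-phase electronic energy, save where noted. The neural network potential OrbMol v2 yielded both geometries and energies. The calculation gives an 11.6 kcal/mol barrier. The blind forecast of 11.0 kcal/mol for the barrier proved 0.6 kcal/mol too low. The path started from one starting conformer.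

B: What do the bonds look like at the saddle point?

A: GFN2-xTB provided the Wiberg bond orders and the charges. The saddle point has O1-C9 with a bond order of 0.29 at the saddle point and C9-Br6 with a bond order of 0.47. The bond from the ring to the oxygen appears as C3-O1 with a bond order of 1.32.

B: What about the angle at the attacked carbon?

A: The optimised structure shows O1-C9-Br6 at 164° at the saddle.

B: Then the new bond, in distances.

A: The two pictures show O1-C9 measuring 1.44 Å in the path's last minimum and an O1-C9 distance of 2.11 Å in the transition state. The guess of 2.03 Å for O1-C9 was 0.08 Å too short.

B: And the bond to bromine?

A: Here the two pictures show C9-Br6 measuring 1.99 Å in the path's first minimum and a C9-Br6 distance of 2.44 Å in the transition state. The forecast of 2.35 Å for C9-Br6 came out 0.09 Å too short. The potential stands in for ωB97M-V in def2-TZVPD.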